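Notes for later on one small step. The reacting atoms and what sits on them, from the drawing: `Fc1cc(F)cc([N+:7]([CH-:9][CH:2]=[CH2:5])=[CH2:4])c1>>Fc1cc(F)cc([N:7]2[CH:9]=[CH:2][CH2:5][CH2:4]2)c1`. The step drawn here, read from left to right, is a 1,5-electrocyclisation of a C-vinyl azomethine ylide.

N7 is the hub of the reactant. It bears three groups: the aryl ring, a phenyl with two fluorines, each meta to the ring carbon attached to N7; the methylene end C4, joined to N7 by a double bond; and C9, joined to N7 by a single bond. N7 has the formal positive charge and C9 the formal negative charge, so the reactant as drawn has no net charge. C9 bears one hydrogen and the vinyl group, in which C2 has one hydrogen and C5 is the terminal methylene. So the open chain runs C4, N7, C9, C2, C5: five atoms in a row, with a methylene carbon at each end.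

Neither fluorine sits on an atom of that chain, and no bond of the aryl ring is among those that change. No bond to hydrogen changes either. C4-C5 forms, and it is the one new bond of the step, joining the two ends of the chain. N7-C4 drops to a single bond. C2-C5 drops to a single bond. C9-C2 rises to a double bond. N7 keeps its three neighbours. Neither formal charge remains in the product, `Fc1cc(F)cc([N:7]2[CH:9]=[CH:2][CH2:5][CH2:4]2)c1`, and what is new in it is a five-membered ring with N7 as its one nitrogen.

Counted from the reactant at its lowest located minimum: electronic energies, gas phase, geometries from B3LYP-D3(BJ)/def2-SVP throughout. The barrier of this step: 8.3 kcal/mol at B3LYP-D3(BJ)/def2-SVP; 8.7 kcal/mol at B3LYP-D3(BJ)/def2-TZVP; the move, +0.4 kcal/mol. That move has a median of +0.5 kcal/mol in its class (93 steps computed alike) and runs from +0.3 kcal/mol to +1.0 kcal/mol in eight of ten: this step lies inside that span. A small median move, +0.5 kcal/mol: what counts on a next step of this class computed alike is the allowance, 0.5 kcal/mol around the barrier at B3LYP-D3(BJ)/def2-SVP with the median added: it held in eight of ten or more of these steps. For this step the sum is 8.8 kcal/mol and the barrier at B3LYP-D3(BJ)/def2-TZVP 8.7 kcal/mol: 0.1 kcal/mol apart, within the allowance; taken as it is, the barrier at B3LYP-D3(BJ)/def2-SVP misses that at B3LYP-D3(BJ)/def2-TZVP by 0.4 kcal/mol; this step is itself among the 93 steps counted.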